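I begin with the frontier orbitals in `COC[S-:1].C[S:7][S:9]c1ccc(Br)cc1>>COC[S:1][S:7]C.Brc1ccc([S-:9])cc1`: partner A is `COC[S-:1]`, which bears S1, and partner B is `C[S:7][S:9]c1ccc(Br)cc1`, which bears S7 and S9. Partner A has the HOMO of partner A at -5.1 eV at B3LYP-D3(BJ)/ma-def2-SVP (with p functions on hydrogen) and the LUMO of partner A at 0.5 eV at B3LYP-D3(BJ)/ma-def2-SVP (with p functions on hydrogen). Partner B has the HOMO of partner B at -6.3 eV at B3LYP-D3(BJ)/ma-def2-SVP (with p functions on hydrogen) and the LUMO of partner B at -1.2 eV at B3LYP-D3(BJ)/ma-def2-SVP (with p functions on hydrogen). Which way do electrons flow between them? Of the two possible pairings, the gap from the HOMO of partner A to the LUMO of partner B at B3LYP-D3(BJ)/ma-def2-SVP (with p functions on hydrogen), 3.9 eV, is smaller than the gap from the HOMO of partner B to the LUMO of partner A at B3LYP-D3(BJ)/ma-def2-SVP (with p functions on hydrogen), 6.8 eV.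

The step drawn here, read from left to right, is a thiol-disulfide exchange, in which a thiolate attacks one sulfur of a disulfide and the other sulfur leaves as a thiolate. This calculation treats one thiolate anion and one disulfide in a continuum model of the solvent, with no explicit solvent molecule and with no thiol or added base.

Now the structures. S1 carries the formal negative charge and sits on a methylene group joined to the methoxy oxygen. S7 carries a methyl group. S9 sits on the bromophenyl ring, with bromine para to it. Two bonds change: S1-S7 forms and S7-S9 breaks. S7 changes partners, and S9 leaves with the ring. How long are these two bonds at the saddle point? How far has each come? Does charge really pass from one partner to the other?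

The optimised transition state has 2.62 Å for S1-S7 and 2.38 Å for S7-S9 at the transition state. The ends of the path have S7-S9 at 2.08 Å at the reactant end of the path and S1-S7 at 2.09 Å at the product end of the path. Charges are IAO charges and bond orders are Wiberg bond orders in the IAO basis. The transition state shows an S1-S7 bond order of 0.40 at the transition state and an S7-S9 bond order of 0.59. S1-S7 has covered 39% of the way to its product bond order, and S7-S9 has covered 41% of the way to its product bond order. Where on the path does that put it? The transition state is central. I check that it is a saddle point. The structure has a single imaginary frequency of 146i cm-1.

Now the charge. S1 carries -0.87 e on S1 at the reactant end of the path and then -0.52 e on S1 at the transition state. S9 carries 0.05 e on S9 at the reactant end of the path and then -0.23 e on S9 at the transition state. Partner A has given up 0.43 e of charge at the transition state, and partner B has taken up 0.43 e of charge at the transition state.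

Next, the price of reaching this shape. What follows is electronic energy at B3LYP-D3(BJ)/ma-def2-SVP (with p functions on hydrogen) in a conductor-like polarizable continuum model of water, with each barrier counted from the complex of the two partners, wherever nothing else is named; the geometries were optimised in that medium too. What does bending each partner cost? The electronic distortion energy of partner A at B3LYP-D3(BJ)/ma-def2-SVP (with p functions on hydrogen) in a conductor-like polarizable continuum model of water, 0.3 kcal/mol, is smaller than that of partner B, 11.2 kcal/mol. What do the distorted partners gain from each other? The calculation finds an electronic interaction energy of -13.8 kcal/mol between the two distorted partners at the transition state at B3LYP-D3(BJ)/ma-def2-SVP (with p functions on hydrogen) in a conductor-like polarizable continuum model of water.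

How high is the barrier, then? In the calculation, one set of structures, the saddle point and the minima on both sides as optimised at B3LYP-D3(BJ)/ma-def2-SVP (with p functions on hydrogen), gives a barrier in electronic energy above the complex of the two partners in a conductor-like polarizable continuum model of water of 2.1 kcal/mol at B3LYP-D3(BJ)/ma-def2-SVP (with p functions on hydrogen), 4.1 kcal/mol at B3LYP-D3(BJ)/def2-TZVP, 8.2 kcal/mol at M06-2X/def2-TZVP and 5.0 kcal/mol at PBE0-D3(BJ)/def2-TZVP. Where does the step end? Computed, the step closes with a reaction energy that comes to -9.1 kcal/mol between the minima at the two ends of the path, in electronic energy at B3LYP-D3(BJ)/ma-def2-SVP (with p functions on hydrogen) in a conductor-like polarizable continuum model of water.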